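`O=[C:2]1[CH:6]=[C:3](c2ccncc2)[C@@H:7]1F>>O=[C:2]=[CH:6]/[C:3](c1ccncc1)=[CH:7]\F`

`CCOC(=O)[C:3]1=[CH:6][C:2](=O)[C@H:7]1F>>CCOC(=O)/[C:3]([CH:6]=[C:2]=O)=[CH:7]/F`

Taken from left to right as drawn, the one reaction is an electrocyclic ring opening of a cyclobutenone to a vinylketene and so is the other.

The 4-pyridyl member and the ethoxycarbonyl member share one reacting core, and the labels C2, C3, C6 and C7 mean the same atoms in both. Left-hand side, each time: a four-membered ring of C2, C6, C3 and C7, with C2 as the carbonyl carbon, a double bond between C6 and C3, and the fluorine on C7. Right-hand side, each time: an open chain running from the ketene carbon C2 through C6 and C3 to C7, the fluorine-bearing alkene carbon at the end. Bond changes, written once for both: C2-C7 breaks. C6-C3 drops to a single bond. C2-C6 rises to a double bond, so C2 now carries two double bonds, one to oxygen and one to C6. C3-C7 rises to a double bond. The one changed group stands on C3. In the 4-pyridyl member it's a pyridine ring, joined through the carbon para to its nitrogen; in the ethoxycarbonyl member it's an ester group, joined through its carbonyl carbon. On both sides of both reactions it sits directly on C3, an atom whose bonds change, and next to C7, one end of the broken bond.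

Neither kind of energy has structures of its own: structures and harmonic frequencies are those of B3LYP-D3(BJ)/def2-SVP; a reaction energy is, for both members, the difference between the reactant and the product, each at its lowest located minimum, left-hand side subtracted from right-hand side; reaction energies are ranked with their signs, the more negative being the lower, and not ranked at 1.0 kcal/mol or less apart; what is compared throughout is the reaction energy at B3LYP-D3(BJ)/def2-SVP in the gas phase; in the free energies the temperature is 298.15 K and each molecule is an ideal gas at 1 atm.

The 4-pyridyl member's reaction energy in electronic energy amounts to -3.7 kcal/mol, the ethoxycarbonyl member's to -14.3 kcal/mol; the difference comes to 10.6 kcal/mol, and the lower value belongs to the ethoxycarbonyl member.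

For the reaction energy in free energy the calculation returns -5.2 kcal/mol for the 4-pyridyl member and -15.0 kcal/mol for the ethoxycarbonyl member; the ethoxycarbonyl member's reaction energy is the lower of the two, by 9.8 kcal/mol.

The ethoxycarbonyl member's reaction energy less the 4-pyridyl member's equals the energy of an exchange on paper, in which the ethoxycarbonyl member's reaction runs forwards and the 4-pyridyl member's backwards.

The 4-pyridyl member's reaction energy shifts by -1.5 kcal/mol between electronic energy and free energy; the ethoxycarbonyl member's shifts by -0.7 kcal/mol; with its sign, the difference is -10.6 kcal/mol before and -9.8 kcal/mol after the change, 0.8 kcal/mol apart.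

In this class, where 275 pairs of 256 reactions are counted, signs aside, the median is 2.0 kcal/mol for a reaction energy's shift and 0.5 kcal/mol for a difference's change, and 1.0 kcal/mol bounds the change in eight pairs out of ten; for the 198 pairs that can be ranked in electronic energy, the ranking in free energy is the same in 188, reversed in none and too close to call in 10; that count includes this pair.

For a pair of the class that was not counted, take the difference as it stands in electronic energy and use that value in free energy: eight pairs out of ten stay within 1.0 kcal/mol; the ranking is kept in 188 of 198 ranked pairs; the 0.5 kcal/mol of a difference compares with 2.0 kcal/mol for a reaction energy on its own: at least double; the 1.0 kcal/mol reflects how the differences scatter, not how accurate the harmonic treatment is.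

The rule, applied to this pair, misses by 0.8 kcal/mol, within the 1.0 kcal/mol allowed; the ethoxycarbonyl member stays the lower member, in electronic energy and in free energy.

How often such an estimate holds was counted on some computed cases of the class; for further cases it may hold less often.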